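Which end of acetaldehyde bonds to which end of this methoxy-bearing ring, and how high is the barrier each way?

Let us begin with the drawings. The diene `CO[C:2]1=[CH:6][CH:1]=[CH:5]C1` is a five-membered ring with one methylene carbon, and its two diene termini are C2 and C5. C2 carries the methoxy group, C5 carries a hydrogen, and both are bonded to the ring methylene. The aldehyde `C[CH:7]=[O:4]` has its double bond between C7 and O4, and C7 carries a methyl group and a hydrogen.

Now the fork. In the ortho mode, C2-C7 forms and C5-O4 forms. In the meta mode, C5-C7 forms and C2-O4 forms. Either way C6-C1 rises to a double bond, while C2-C6, C1-C5 and C7-O4 each drop to a single bond. Written with labels, the exo ortho step is `CO[C:2]1=[CH:6][CH:1]=[CH:5]C1.C[CH:7]=[O:4]>>CO[C@@:2]12C[C@@H:5]([CH:1]=[CH:6]1)[O:4][C@@H:7]2C`. Each mode comes in an exo and an endo form, which gives four products: exo ortho `CO[C@]12C=C[C@H](C1)O[C@@H]2C`, endo meta `CO[C@]12C=C[C@H](C1)[C@@H](C)O2`, endo ortho `CO[C@@]12C=C[C@@H](C1)O[C@@H]2C` and exo meta `CO[C@]12C=C[C@H](C1)[C@H](C)O2`. At the transition state the reacting atoms form a ring of six atoms on all four paths.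

From the structures one would expect the methoxy group on C2 to concentrate electron density on the far terminus C5. The forecaster reasoned that the electrophilic carbon C7 should pair with C5, and that O4 would then close onto C2. The forecaster reasoned that the ortho pairing would put the methyl-bearing carbon on the quaternary centre C2 and the oxygen on the electron-rich terminus. The forecaster expected that both ortho paths would lie above both meta paths. The forecaster thought that the methyl group on C7 would have no favourable orbital interaction with the diene. The forecaster judged that the endo approach would press the methyl group against the ring. The forecaster expected that the exo path would lie slightly below the endo path in each pair.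

For the energies, the level is ωB97M-V/def2-TZVP//B3LYP-D3(BJ)/def2-SVP in the gas phase and the energies are given in electronic energy, unless something else is named; a barrier is counted from the separated molecules. The blind forecast that the barriers would rise in the order the exo meta path, the endo meta path, the exo ortho path and the endo ortho path does not hold: in rising order of the barrier in electronic energy above the separated molecules at ωB97M-V/def2-TZVP//B3LYP-D3(BJ)/def2-SVP in the gas phase: the endo meta path, 15.3 kcal/mol; the exo meta path, 16.6 kcal/mol; the endo ortho path, 24.4 kcal/mol; the exo ortho path, 25.7 kcal/mol.

What do the four transition states look like? By bond order is meant the Wiberg bond order in the IAO basis, at B3LYP-D3(BJ)/def2-SVP. Take the paths one at a time, beginning with the exo ortho path. The optimised structure has 2.01 Å for C2-C7 and 1.98 Å for C5-O4 at the transition state of the exo ortho path, and on average the two forming bonds stand at 48% of their change in bond order. Turning to the endo meta path, the computed geometry has 1.93 Å for C5-C7 and 2.16 Å for C2-O4 at the transition state of the endo meta path, and on average the two forming bonds stand at 42% of their change in bond order. Back in the ortho mode, the calculation has 1.96 Å for C2-C7 and 2.00 Å for C5-O4 at the transition state of the endo ortho path, and on average the two forming bonds stand at 48% of their change in bond order. The remaining geometry has 1.93 Å for C5-C7 and 2.18 Å for C2-O4 at the transition state of the exo meta path, and on average the two forming bonds stand at 41% of their change in bond order.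

Next, the two meta paths side by side. Within this pair, the endo meta path is favoured over the exo meta path, of the paths computed. The barrier in electronic energy above the separated molecules at ωB97M-V/def2-TZVP//B3LYP-D3(BJ)/def2-SVP in the gas phase of the endo meta path lies 1.3 kcal/mol below that of the exo meta path.

How evenly do the two new bonds grow on each path? In rising order of the synchronicity at the transition state: the exo meta path, 0.64, and the endo meta path, 0.66, about the same; the endo ortho path, 0.89, and the exo ortho path, 0.92, about the same. Within the meta pair, at the transition state of the exo meta path, C5-C7 is further along than C2-O4, and at the transition state of the endo meta path, C2-O4 is less advanced than C5-C7. As for where the saddle point sits along the path, the transition state is central in all four paths.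

Does the mean share of bond change made by the two forming bonds go along with the barrier?

Among the four paths, in every pair that differs in both, the lower barrier in electronic energy above the separated molecules at ωB97M-V/def2-TZVP//B3LYP-D3(BJ)/def2-SVP in the gas phase goes with the smaller mean share of their change in bond order that the two forming bonds have made at the transition state; in two further pairs the barrier differs though that share does not.

Now the reaction energies. In rising order of the reaction energy in electronic energy between the separate, relaxed molecules of the two sides at ωB97M-V/def2-TZVP//B3LYP-D3(BJ)/def2-SVP in the gas phase: the endo meta path, -13.4 kcal/mol, and the exo meta path, -13.2 kcal/mol, about the same; the endo ortho path, -7.8 kcal/mol, and the exo ortho path, -7.5 kcal/mol, about the same.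

Does the reaction energy go along with the barrier here?

Among the four paths, in every pair that differs in both, the lower barrier in electronic energy above the separated molecules at ωB97M-V/def2-TZVP//B3LYP-D3(BJ)/def2-SVP in the gas phase goes with the lower reaction energy between the separate, relaxed molecules of the two sides; in two further pairs the barrier differs though the reaction energy does not.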